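`COC(=O)[C@H:4]1[CH:1]=[CH:2][CH:7]=[CH:5]1>>COC(=O)[C:4]1=[CH:1][CH:2]=[CH:7][CH2:5]1`

`N#C[C@H:4]1[CH:1]=[CH:2][CH:7]=[CH:5]1>>N#C[C:4]1=[CH:1][CH:2]=[CH:7][CH2:5]1`

The two reactions drawn here belong to one class: read from left to right, each is a [1,5]-sigmatropic hydrogen shift.

The methoxycarbonyl member and the cyano member share one five-membered carbon ring, with C4, C1, C2, C7 and C5 in that order around it. Each reactant is a cyclopentadiene with double bonds between C1 and C2 and between C7 and C5; C4 is the saturated ring atom and carries H4. In both reactions the H4-C4 bond breaks and the H4-C5 bond forms, which places H4 on the neighbouring ring carbon. C4-C1 rises to a double bond, C2-C7 rises to a double bond, C1-C2 drops to a single bond and C7-C5 drops to a single bond. The one group that differs is the substituent on C4: methoxycarbonyl in the methoxycarbonyl member, cyano in the cyano member. It sits directly on a reacting atom, the carbon that gives up H4. Each product is a cyclopentadiene with that group on the doubly bonded C4 and with C5 as the ring methylene.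

The zero of both barriers is the reactant at its lowest located minimum; the geometries come from B3LYP-D3(BJ)/def2-SVP for both levels; gaps of 1.0 kcal/mol or less are left uncalled; every barrier below is an electronic energy in the gas phase. At B3LYP-D3(BJ)/def2-SVP, the methoxycarbonyl member has a barrier of 21.2 kcal/mol and the cyano member one of 22.7 kcal/mol; the methoxycarbonyl member's is the lower by 1.5 kcal/mol. The methoxycarbonyl member comes to a barrier of 22.5 kcal/mol at ωB97M-V/def2-TZVP, the cyano member to one of 24.7 kcal/mol; the methoxycarbonyl member's is the lower by 2.2 kcal/mol. Set against B3LYP-D3(BJ)/def2-SVP, ωB97M-V/def2-TZVP moves the methoxycarbonyl member's barrier by +1.3 kcal/mol and the cyano member's by +2.0 kcal/mol: the gap (the cyano member's barrier less the methoxycarbonyl member's) goes from +1.5 kcal/mol to +2.2 kcal/mol and so moves by 0.7 kcal/mol. Among 146 counted pairs that 105 reactions of the class form, the median size of a barrier's move is 2.5 kcal/mol, that of a gap's move 0.6 kcal/mol; 0.9 kcal/mol or less holds for eight of ten gaps; of the 58 pairs whose gap is called at B3LYP-D3(BJ)/def2-SVP, the order is kept at ωB97M-V/def2-TZVP by 43, turned round by none and too close to call for 15; this pair is among those counted. As for a further pair of this class, the estimate of the gap at ωB97M-V/def2-TZVP is the gap at B3LYP-D3(BJ)/def2-SVP, to within 0.9 kcal/mol in eight cases of ten; against a gap's 0.6 kcal/mol, a barrier's own median move is 2.5 kcal/mol: twice as much or more; none of these numbers says how accurate either level is. Worked on this pair: a move of 0.7 kcal/mol, within the 0.9 kcal/mol that eight of ten keep; the methoxycarbonyl member has the lower barrier at B3LYP-D3(BJ)/def2-SVP and at ωB97M-V/def2-TZVP alike: the order holds.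

How often such an estimate holds was counted on some computed cases of the class; for further cases it may hold less often.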